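`FC(F)(F)[C:4]#[N+:5][O-:6].CCS(=O)(=O)[C:9]#[N:8]`

C4-N8 and O6-C9 are the two bonds to be made, and no bond is to be broken, in `FC(F)(F)[C:4]#[N+:5][O-:6].CCS(=O)(=O)[C:9]#[N:8]>>CCS(=O)(=O)[c:9]1[o:6][n:5][c:4](C(F)(F)F)[n:8]1`. The step drawn here, read from left to right, is a 1,3-dipolar cycloaddition of a nitrile oxide to a nitrile. On the left stands `FC(F)(F)[C:4]#[N+:5][O-:6]`, trifluoroacetonitrile oxide, in which C4 is triply bonded to N5 and N5 is singly bonded to O6; N5 carries the formal positive charge and O6 the formal negative one. C4 also bears the trifluoromethyl group. Its partner, `CCS(=O)(=O)[C:9]#[N:8]`, is ethanesulfonyl cyanide: a cyano group, C9 triply bonded to N8, with C9 attached to the sulfur of the ethylsulfonyl group. On the right stands `CCS(=O)(=O)[c:9]1[o:6][n:5][c:4](C(F)(F)F)[n:8]1`, one neutral molecule, an oxadiazole whose five-membered ring contains C4, N5, O6, C9 and N8. In it, O6-C9 joins the oxygen of the dipole to the carbon bearing the sulfonyl group, and C4-N8 joins the carbon bearing the trifluoromethyl group to the cyano nitrogen. C4-N5 and N8-C9, triple on the left, are drawn on the right as ring bonds. The formal charges on N5 and O6 are gone in the product. Each reaction energy is taken between the separate, relaxed molecules of the two sides; electronic energies in the gas phase are used throughout; one set of geometries, optimised at B3LYP-D3(BJ)/def2-SVP, serves both levels. At M06-2X/def2-TZVP this step's reaction energy is -61.7 kcal/mol; at ωB97M-V/def2-TZVP it is -64.4 kcal/mol, a shift of -2.7 kcal/mol. Among the 66 steps counted for this class, the shift has its median at -3.9 kcal/mol; -4.5 kcal/mol to -2.7 kcal/mol holds eight of ten; this step, one of those counted, lies at the upper end of that span. With a further step of this class in hand, take 3.9 kcal/mol off the value at M06-2X/def2-TZVP, and the result estimates its reaction energy at ωB97M-V/def2-TZVP, usually to within 1.2 kcal/mol, as far as that span reaches from the median; such a margin covers the move from one level to the other and says nothing of the error left at the second. Applied to this step, the rule turns -61.7 kcal/mol into -65.6 kcal/mol (less 3.9 kcal/mol), against -64.4 kcal/mol at ωB97M-V/def2-TZVP; the difference, 1.2 kcal/mol, is inside the margin.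

How often such an estimate holds was counted on some computed cases of the class; for further cases it may hold less often.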